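Which bonds have to be made and broken, and between which labelled atoms, in `CO[B:2](OC)[CH2:7]/[CH:3]=[CH:8]/OC(F)(F)F>>CO[B:2](OC)[C@H:8](OC(F)(F)F)[CH:3]=[CH2:7]`?

As drawn, from left to right, this step is a 1,3-borotropic shift of an allylboron compound.

One bond has to be made: B2-C8 forms. One bond has to be broken: B2-C7 breaks. These two bonds share the boron atom B2. Their carbon ends, C7 and C8, are the two ends of a chain of three carbons with C3 in the middle.

What becomes of the chain itself? C7-C3 rises to a double bond, and C3-C8 drops to a single bond. One molecule stands on each side of the arrow, and the two are isomers: no atom enters or leaves. B2 holds three bonds on either side of the arrow, one to carbon and two to oxygen.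

What does the reactant carry at these atoms? In `CO[B:2]([CH2:7]/[CH:3]=[CH:8]/OC(F)(F)F)OC`, B2 bears two methoxy groups, and its bond to carbon goes to the methylene carbon C7. C7 bears two hydrogens and has a single bond to C3. C3 bears one hydrogen and has a double bond to C8, drawn with the E configuration. C8 bears one hydrogen and a trifluoromethoxy group, attached through its oxygen. The reactant has no stereocentre.

Which groups stay as they are? The two methoxy groups on B2 and the trifluoromethoxy group on C8 keep all their bonds. None of their bonds stands among those that change.

What is new in the product? In `[CH2:7]=[CH:3][C@@H:8](OC(F)(F)F)[B:2](OC)OC`, the new bonds are B2-C8 and the double bond C7-C3. C8 now bears boron, the trifluoromethoxy group, one hydrogen and C3, and it is drawn as a single stereocentre. C7 is now a terminal methylene end.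

B3LYP-D3(BJ)/def2-SVP for energies, geometries and harmonic frequencies alike, an ideal gas at 298.15 K and 1 atm; in this class one molecule passes through the saddle point, and barriers count from the reactant at its lowest located minimum. From electronic to Gibbs free energy a barrier adds three changes: zero-point energy, thermal enthalpy, and entropy times minus the temperature. The barrier goes from 44.6 kcal/mol in electronic energy to 46.1 kcal/mol in free energy: by +1.5 kcal/mol. One molecule keeps its translation and nearly all its rotation: the entropy term alone comes to +3.3 kcal/mol. In the 131 reactions counted for this class the median correction is +2.8 kcal/mol, four in five from +1.4 kcal/mol to +4.1 kcal/mol; here it lies inside that range. Among these reactions a correction of +2.8 kcal/mol brought the electronic barrier to the one in free energy, within a margin of 1.4 kcal/mol, in at least four cases in five. This reaction's own sum, 47.4 kcal/mol, misses the computed 46.1 kcal/mol by 1.3 kcal/mol: inside the margin.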